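`Brc1ccc([CH2:9][OH:8])cc1.C[CH:1]=[O:3]>>Brc1ccc([CH:9]=[O:8])cc1.C[CH2:1][OH:3]`

`c1coc([CH2:9][OH:8])n1.C[CH:1]=[O:3]>>c1coc([CH:9]=[O:8])n1.C[CH2:1][OH:3]`

The two reactions drawn here belong to one class: read from left to right, each is an uncatalysed transfer of two hydrogens from an alcohol to a carbonyl group.

One group is swapped between the two structures, and it is the group on C9. In the 4-bromophenyl member, C9 is bonded to a benzene ring with a bromine para to it. In the oxazol-2-yl member, C9 is bonded to an oxazole ring, at the ring carbon that lies between the ring oxygen and the ring nitrogen. That oxazole ring has five atoms. Everything else in the drawing is common to both. Each alcohol is a primary alcohol: C9 holds O8 and H9, and O8 holds H8. The partner is acetaldehyde, in which C1 is double-bonded to O3. Two hydrogens change places. The H9-C9 bond breaks and the H9-C1 bond forms; the O8-H8 bond breaks and the H8-O3 bond forms. C9-O8 rises to a double bond, and C1-O3 drops to a single bond. The swapped group therefore sits directly on a reacting atom, the carbon that gives up H9, and it stays there throughout. The products are ethanol and, in each member, the aldehyde bearing that member's group on C9.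

One set of geometries, from the gas phase, serves both media; no lower barrier is named where the two lie within 1.0 kcal/mol; both members' barriers are counted from the separated molecules; every barrier below is an electronic energy at B3LYP-D3(BJ)/def2-SVP.

The barriers in the gas phase are 17.4 kcal/mol for the 4-bromophenyl member and 22.4 kcal/mol for the oxazol-2-yl member, a gap of 5.0 kcal/mol with the 4-bromophenyl member as the lower.

In a conductor-like polarizable continuum model of acetonitrile the barrier is 19.8 kcal/mol for the 4-bromophenyl member and 23.2 kcal/mol for the oxazol-2-yl member; the gap is 3.4 kcal/mol, and the lower barrier is the 4-bromophenyl member's.

With the change of medium the 4-bromophenyl member's barrier moves by +2.4 kcal/mol and the oxazol-2-yl member's by +0.8 kcal/mol; with its sign, as the oxazol-2-yl member's barrier less the 4-bromophenyl member's, the gap reads +5.0 kcal/mol and then +3.4 kcal/mol: a move of 1.6 kcal/mol.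

Among 250 counted pairs that 226 reactions of the class form, barriers move by 2.4 kcal/mol in the median, gaps by 0.4 kcal/mol, each taken without its sign; in eight of ten pairs the gap moves by 0.9 kcal/mol at most; among the 136 pairs with a called gap in the gas phase the order is the same in the conductor-like model of acetonitrile for 111, the other way round for none and too close to call for 25; the count holds this pair too.

Turning to a further pair of the class, take the gap in the gas phase as the estimate of the gap in the conductor-like model of acetonitrile, usually to within 0.9 kcal/mol; the barriers themselves move at least twice as far: 2.4 kcal/mol in the median against 0.4 kcal/mol; what is counted is how the change of medium carries through a pair, not the error of the continuum model.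

This pair's own move of the gap, 1.6 kcal/mol, lies beyond the 0.9 kcal/mol of eight in ten; and the order stands: the lower barrier is the 4-bromophenyl member's in the gas phase and in the conductor-like model of acetonitrile.

How often such an estimate holds was counted on some computed cases of the class; for further cases it may hold less often.

Outside that comparison, on the same geometries, the more reliable ωB97M-V/def2-TZVP gives gas-phase barriers of 26.7 kcal/mol for the 4-bromophenyl member and 32.0 kcal/mol for the oxazol-2-yl member.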